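`O=[S@@:2](Cc1ccccc1)[O:9][CH2:8][CH:5]=[CH2:1]`

C1-S2 has to be made and C8-O9 has to be broken in `O=[S@@:2](Cc1ccccc1)[O:9][CH2:8][CH:5]=[CH2:1]>>O=[S:2](Cc1ccccc1)([CH2:1][CH:5]=[CH2:8])=[O:9]`. The step drawn here, read from left to right, is a [2,3] rearrangement of an allyl sulfinate to an allyl sulfone. Notes for later, starting from the left side of the drawing. S2 is a stereocentre in the reactant and carries three groups: a doubly bonded oxygen with no label, a benzyl group attached through its methylene carbon, and O9, which is singly bonded. O9 links S2 to the allyl chain. C8 is the methylene carbon on O9, C5 is the alkene carbon with one hydrogen, and C1 is the terminal methylene carbon, double-bonded to C5. At the saddle point the reacting atoms S2, O9, C8, C5 and C1 form a ring of five atoms. C1-S2 forms and C8-O9 breaks, while C1-C5 drops to a single bond, C5-C8 rises to a double bond and O9-S2 rises to a double bond. In the product S2 bears two doubly bonded oxygens, the benzyl group and C1, and C8 is now the terminal methylene carbon of the alkene. Barriers from the reactant at its lowest located minimum, in electronic energy, in the gas phase, on geometries optimised at B3LYP-D3(BJ)/def2-SVP. -1.1 kcal/mol: by so much this step's barrier moves from B3LYP/def2-SVP, 35.3 kcal/mol, to B3LYP-D3(BJ)/def2-SVP, 34.2 kcal/mol. In its class the 98 steps computed alike have a median move of -1.2 kcal/mol; eight of ten are found in the span from -2.2 kcal/mol to +0.3 kcal/mol: this step lies inside that span. The steps scatter around the class's median move, -1.2 kcal/mol, by more than its size, so mind the allowance first; the class's median added to the barrier at B3LYP/def2-SVP estimates the barrier at B3LYP-D3(BJ)/def2-SVP for a next step computed alike, 1.5 kcal/mol being the allowance: it held in eight of ten or more of these steps. With nothing added this step's barrier at B3LYP/def2-SVP lies 1.1 kcal/mol from the one at B3LYP-D3(BJ)/def2-SVP; the class's median brings it to 34.1 kcal/mol, which is 0.1 kcal/mol off: within the allowance. This step is one of the 98 steps counted.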